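The forecaster could see the structures, the bonds that change, the level and the medium, and it saw no number of the calculation. The step as drawn is `C[C:3]([CH:9]=[CH2:1])=[CH2:6].CC(C)C(=O)[CH:7]=[CH2:8]>>CC(C)C(=O)[C@@H:7]1[CH2:1][CH:9]=[C:3](C)[CH2:6][CH2:8]1`.

As drawn, from left to right, this step is a Diels-Alder reaction.

Partner A is `[CH2:1]=[CH:9][C:3](=[CH2:6])C`, which bears C1, C3, C6 and C9, and partner B is `[CH2:8]=[CH:7]C(=O)C(C)C`, which bears C7 and C8. In partner A the four-carbon chain runs C1, C9, C3, C6, with the methyl group on C3. In partner B the carbonyl group stands on C7, and C8 is the bare methylene end. Two bonds form, C1-C7 and C6-C8. C1-C9 and C3-C6 drop to single bonds, C9-C3 rises to a double bond, and C7-C8 drops to a single bond. The new ring has six atoms: C7, C1, C9, C3, C6 and C8.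

What should the two new bonds look like at the transition state? The forecaster reasoned that C8 should be the electron-poor carbon of partner B. It expected C1-C7 to be the longer bond, since C7 should be encumbered by the acyl group and should bear the charge. The bond C6-C8 to the bare methylene end should be the shorter one.

How high should the climb be, and where should the transition state sit? The forecaster judged the methyl group and the isopropyl ketone to be mild in their effects. It expected a barrier in the normal range, lowered somewhat relative to an unsubstituted pair. Both forming bonds should stay long and partner A should be only partially bent, so the forecaster concluded that the transition state would sit early.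

The geometry comes first. The optimised saddle point has C1-C7 at 2.59 Å at the transition state. The forecast of 2.48 Å for C1-C7 is 0.11 Å shorter than the calculated value and counts as a hit.

For the other new bond the same structure has C6-C8 at 2.05 Å. The forecast of 2.17 Å for C6-C8 is 0.12 Å longer than the calculated value and counts as a hit.

The finished ring closes with C1-C7 at 1.55 Å at the product end of the path and C6-C8 at 1.55 Å.

The next question concerns the electrons shared in each bond. The charges are IAO charges and the bond orders are of Wiberg's kind, in the IAO basis, at B3LYP-D3(BJ)/def2-SVP. With that settled, how far have the new bonds come at the saddle point? The structure shows C1-C7 with a bond order of 0.21 at the transition state and C6-C8 with a bond order of 0.47.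

What has happened meanwhile to the bonds that were there from the start? Partner A shows C1-C9 with a bond order of 1.61, C3-C6 with a bond order of 1.42 and C9-C3 with a bond order of 1.30. Partner B shows C7-C8 with a bond order of 1.45.

Is there any intermediate on the way to the ring? The path runs in one stage, with a synchronicity of 0.62 at the transition state. Measured against the finished ring, C1-C7 has covered 21% of the way to its product bond order at the transition state, and C6-C8 has covered 46% of the way to its product bond order. On average the two forming bonds stand at 34% of their change in bond order. The blind forecast that the transition state would be early holds: the transition state is early.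

Energies are the remaining question. The setting, unless another is named: electronic energy, ωB97M-V/def2-TZVP//B3LYP-D3(BJ)/def2-SVP, the gas phase, with a barrier measured from the separated molecules. For the whole step, from the two open molecules to the ring, the calculation arrives at a reaction energy of -47.0 kcal/mol at ωB97M-V/def2-TZVP//B3LYP-D3(BJ)/def2-SVP in the gas phase, in electronic energy, between the separate, relaxed molecules of the two sides.

Which pair of frontier orbitals lies closer? Partner A has the HOMO of partner A at -6.4 eV at B3LYP-D3(BJ)/def2-SVP and the LUMO of partner A at -0.7 eV at B3LYP-D3(BJ)/def2-SVP. Partner B has the HOMO of partner B at -6.8 eV at B3LYP-D3(BJ)/def2-SVP and the LUMO of partner B at -1.7 eV at B3LYP-D3(BJ)/def2-SVP. Between the two molecules, the gap from the HOMO of partner B to the LUMO of partner A at B3LYP-D3(BJ)/def2-SVP, 6.1 eV, is larger than the gap from the HOMO of partner A to the LUMO of partner B at B3LYP-D3(BJ)/def2-SVP, 4.7 eV.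

What does it cost to bring each molecule into its shape at the saddle point? Here, the electronic distortion energy of partner A at B3LYP-D3(BJ)/def2-SVP in the gas phase, 17.9 kcal/mol, is larger than that of partner B, 9.9 kcal/mol. Against that cost stands an electronic interaction energy of -20.6 kcal/mol between the two distorted partners at the transition state at B3LYP-D3(BJ)/def2-SVP in the gas phase. The 17.9 kcal/mol of electronic energy to distort partner A, the 9.9 kcal/mol of electronic energy to distort partner B and the electronic interaction energy of -20.6 kcal/mol between them add up to the barrier of 7.2 kcal/mol in electronic energy above the separated molecules at B3LYP-D3(BJ)/def2-SVP in the gas phase.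

One energy remains, the height of the climb that the forecast spoke of. For this step the calculation comes to a barrier of 14.6 kcal/mol at ωB97M-V/def2-TZVP//B3LYP-D3(BJ)/def2-SVP in the gas phase, in electronic energy, above the separated molecules. The blind forecast of 18.0 kcal/mol for the barrier in electronic energy above the separated molecules at ωB97M-V/def2-TZVP//B3LYP-D3(BJ)/def2-SVP in the gas phase lies 3.4 kcal/mol over the calculated value.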